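What does the barrier of this step come to in two kinds of calculation, and what do I allow for on a next step of its class?

Let us begin with the drawing itself: `FC(F)(F)[C:4](=[NH:9])[O:8][CH2:6]/[CH:5]=[CH:3]/c1ccco1>>FC(F)(F)[C:4]([NH:9][C@@H:3](c1ccco1)[CH:5]=[CH2:6])=[O:8]`. As drawn, from left to right, this step is a [3,3]-sigmatropic rearrangement of an allylic imidate to an amide (the Overman type).

Take the reactant from one end. C4 carries a trifluoromethyl group and is bonded to two further atoms: to N9 by a double bond and to O8 by a single bond. N9 bears one hydrogen. O8 is bonded to C6, a methylene carbon, and C6 is joined to C5, which bears one hydrogen. C5 is doubly bonded to C3, and this double bond is drawn trans. C3 bears one hydrogen and a furan ring, attached through the ring carbon next to the ring oxygen. So the trifluoromethyl group stands on C4, the furan ring stands on C3, and the six atoms N9, C4, O8, C6, C5 and C3 make up an open chain whose two ends are N9 and C3.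

Now the changes in the bonds. N9-C3 is a new bond, and O8-C6 breaks. C4-O8 rises to a double bond, and N9-C4 drops to a single bond. C6-C5 rises to a double bond, and C5-C3 drops to a single bond. At the saddle point the six reacting atoms form a ring, in a chair shape.

The product is an amide. Its carbonyl carbon C4 still bears the trifluoromethyl group, and N9 now bears C4, C3 and its hydrogen. C3 is a stereocentre, drawn as one configuration, with N9, the furan ring, a hydrogen and C5 on it, and C6 is now a methylene end.

Both barriers are electronic energies in the gas phase, counted from the reactant at its lowest located minimum, on geometries from B3LYP-D3(BJ)/def2-SVP. At B3LYP-D3(BJ)/def2-SVP this step's barrier is 31.6 kcal/mol, at ωB97M-V/def2-TZVP 37.3 kcal/mol: a move by +5.7 kcal/mol. Its class, 85 steps computed alike, has a median of +5.4 kcal/mol for that change, with eight of ten from +4.3 kcal/mol to +6.4 kcal/mol: this step lies inside that span. Add the class's median to a barrier at B3LYP-D3(BJ)/def2-SVP: in eight of ten or more of these steps the sum lay within 1.1 kcal/mol of the barrier at ωB97M-V/def2-TZVP; on a next step of the class allow for as much. For this step the sum is 37.0 kcal/mol and the barrier at ωB97M-V/def2-TZVP 37.3 kcal/mol: 0.3 kcal/mol apart, within the allowance; without the median added the miss is 5.7 kcal/mol; this step is one of the 85 steps counted.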